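Question: for the step `CC[O-:2].C[S@+:9](CC1CC1)[CH3:3]>>CC[O:2][CH3:3].C[S:9]CC1CC1`, how long are the two changing bonds at the transition state, what is the character of that transition state, and how high is the barrier?

The forecaster could see the structures, the bonds that change, the level, the medium and what was asked, but it could see no number of the calculation. As drawn, from left to right, this step is a bimolecular nucleophilic substitution at an onium salt by an anion. Partner A is `CC[O-:2]`, which bears O2, and partner B is `C[S+:9]([CH3:3])CC1CC1`, which bears C3 and S9.

The drawn structures give the starting point. O2 carries the negative charge of partner A. S9 carries the positive charge of partner B and is bonded to three carbons: C3, a second methyl carbon and the methylene carbon that links it to a three-membered ring. O2-C3 forms and C3-S9 breaks. The products are `CCOC` and `CSCC1CC1`, both neutral.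

The forecaster expected O2 to reach C3 from the side opposite S9. The forecaster judged that a sulfur losing its positive charge would make a very good leaving group. The forecaster reasoned that neutralised charge and a strong carbon-oxygen bond in place of a weaker carbon-sulfur bond would drive the step hard. Such a step should be substantially exothermic. That should place the transition state toward the reactant side. The forecaster concluded that the transition state would be early. Its forming bond should still be long, and its breaking bond should be stretched beyond a normal length. The forecaster mistakenly reasoned that the medium would leave the ion pair of the two partners less stabilised against the transition state (a polar medium in fact stabilises the ion pair more than the transition state), and it expected a barrier from that complex that was not tiny.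

Now to the calculation, starting with the shape of the path. The path has a single stage. The breaking bond comes next: the optimised structures have C3-S9 at 1.81 Å at the reactant end of the path and C3-S9 at 2.16 Å at the transition state. The forecast of 2.30 Å for C3-S9 came out 0.14 Å too long, which counts as a hit. For the new bond, the ether at the end of the path has O2-C3 at 1.42 Å at the product end of the path, and the saddle point has O2-C3 at 2.15 Å at the transition state. The forecast of 2.05 Å for O2-C3 came out 0.10 Å too short, which counts as a hit.

The second part of the question concerns the character of the saddle point, and by bond order is meant the Wiberg bond order in the IAO basis, at B3LYP-D3(BJ)/ma-def2-SVP (with p functions on hydrogen). The computed structure carries a bond order of 0.31 for O2-C3 at the transition state and a bond order of 0.61 for C3-S9. In terms of progress, O2-C3 stands at 28% of its change in bond order, and C3-S9 stands at 38% of its change in bond order. The two forming and breaking bonds have made 33% of their change in bond order on average. The blind forecast that the transition state would be early holds: this is an early transition state.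

The energies answer the third part. The level is ωB97M-V/def2-TZVP//B3LYP-D3(BJ)/ma-def2-SVP (with p functions on hydrogen) in a conductor-like polarizable continuum model of acetonitrile, the energies are given in electronic energy and a barrier is counted from the complex of the two partners, unless something else is named; the geometries were optimised in that medium too. For the step as a whole, the calculation gives a -36.6 kcal/mol reaction energy at ωB97M-V/def2-TZVP//B3LYP-D3(BJ)/ma-def2-SVP (with p functions on hydrogen) in a conductor-like polarizable continuum model of acetonitrile, in electronic energy, between the minima at the two ends of the path. On the orbital side, the two partners bring the HOMO of partner A at -4.8 eV at B3LYP-D3(BJ)/ma-def2-SVP (with p functions on hydrogen) and the LUMO of partner B at -0.3 eV at B3LYP-D3(BJ)/ma-def2-SVP (with p functions on hydrogen). The gap from the HOMO of partner A to the LUMO of partner B at B3LYP-D3(BJ)/ma-def2-SVP (with p functions on hydrogen), 4.6 eV, is smaller than the gap from the HOMO of partner B to the LUMO of partner A at B3LYP-D3(BJ)/ma-def2-SVP (with p functions on hydrogen), 8.9 eV. Distortion of the two partners is the next matter. The electronic distortion energy of partner A at B3LYP-D3(BJ)/ma-def2-SVP (with p functions on hydrogen) in a conductor-like polarizable continuum model of acetonitrile, 0.1 kcal/mol, is smaller than that of partner B, 17.0 kcal/mol. Against this stands an electronic interaction energy of -10.5 kcal/mol between the two distorted partners at the transition state at B3LYP-D3(BJ)/ma-def2-SVP (with p functions on hydrogen) in a conductor-like polarizable continuum model of acetonitrile. The height of the barrier closes the answer. Keeping the structures of the saddle point and of the minima on both sides as B3LYP-D3(BJ)/ma-def2-SVP (with p functions on hydrogen) gave them, the barrier in electronic energy above the complex of the two partners in a conductor-like polarizable continuum model of acetonitrile is 14.2 kcal/mol at B3LYP-D3(BJ)/ma-def2-SVP (with p functions on hydrogen), 17.5 kcal/mol at M06-2X/def2-TZVP, 16.6 kcal/mol at PBE0-D3(BJ)/def2-TZVP, 18.6 kcal/mol at ωB97X-D/def2-TZVP and 18.1 kcal/mol at ωB97M-V/def2-TZVP. The blind forecast of 14.0 kcal/mol for the barrier in electronic energy above the complex of the two partners at ωB97M-V/def2-TZVP//B3LYP-D3(BJ)/ma-def2-SVP (with p functions on hydrogen) in a conductor-like polarizable continuum model of acetonitrile came out 4.1 kcal/mol too low.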